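`[CH2:5]=[N+:8]=[N-:7].C[C:6]([N+](=O)[O-])=[CH2:9]`

Five atoms form the ring in which the bonds change: C5, N8 and N7 of `[CH2:5]=[N+:8]=[N-:7]`, then C6 and C9 of the alkene. C5-C9 and N7-C6 are the two new bonds, while C9-C6 drops to a single bond and C5-N8 drops to a single bond. The one change sits on C6. That carbon bears a methyl group in both members, and its other substituent is a nitro group in `[CH2:9]=[C:6](C)[N+](=O)[O-]` and an acetamido group in `[CH2:9]=[C:6](C)NC(C)=O`. The varied group thus stands directly on an atom that gains a bond. C9, the methylene end, is the neighbouring carbon and carries hydrogens alone.

What does this exchange do to the barrier? How far has the new bond at C6 come at the transition state in each member, and how far the one at C9? How evenly do the bonds change, and where does the step end?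

What follows is electronic energy at ωB97M-V/def2-TZVP on geometries from B3LYP-D3(BJ)/def2-SVP in the gas phase wherever nothing else is named, with each barrier counted from the separated molecules. For this pair, going from the nitro member to the acetamido member raises the barrier in electronic energy above the separated molecules at ωB97M-V/def2-TZVP//B3LYP-D3(BJ)/def2-SVP in the gas phase by 6.4 kcal/mol, from 9.4 kcal/mol to 15.8 kcal/mol.

Now the transition states, bond by bond. For these, bond orders are Wiberg bond orders in the IAO basis, at B3LYP-D3(BJ)/def2-SVP. The group stands on C6. The bond to ask about at once is N7-C6, the one that ends on the carbon carrying the group. The share of its change in bond order that N7-C6 has made at the transition state of the nitro member, 20%, is smaller than that at the transition state of the acetamido member, 26%. The other new bond, C5-C9, closes on the methylene end. The two members are about the same in the mean share of their change in bond order that the two forming bonds have made and the share of its change in bond order that C5-C9 has made, all at the transition state. Inside the nitro member the two new bonds can be set against each other: at the transition state of the nitro member, N7-C6 is less advanced than C5-C9.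

Where on the path do these structures stand? The transition state is early in both members. How evenly do the bonds change in each case? The synchronicity at the transition state of the acetamido member, 0.82, is larger than that at the transition state of the nitro member, 0.67.

The step ends at the cyclic products `C[C@:6]1([N+](=O)[O-])[CH2:9][CH2:5][N:8]=[N:7]1` and `CC(=O)N[C@@:6]1(C)[CH2:9][CH2:5][N:8]=[N:7]1`, in which N7 and N8 are joined within the ring and C6 carries the varied group. Of these two end points, the reaction energy in electronic energy between the separate, relaxed molecules of the two sides at ωB97M-V/def2-TZVP//B3LYP-D3(BJ)/def2-SVP in the gas phase for the acetamido member, -40.8 kcal/mol, is lower than that for the nitro member, -39.2 kcal/mol. A second pair of barriers comes from the method of the geometries, where the barrier in electronic energy above the separated molecules at B3LYP-D3(BJ)/def2-SVP in the gas phase for the acetamido member, 12.4 kcal/mol, is higher than that for the nitro member, 5.6 kcal/mol.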